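`N#CC[C:3]1=[C:1](Cl)[CH2:2][O:6][C:7](=O)[CH2:8]1`

Both reactions start from the same six-membered lactone ring, and both lose carbon dioxide to leave a chlorinated diene. In both, C1 bears the chlorine, while C2 and C8 are the two methylene carbons. C8-C7 and C2-O6 break. C8-C3, C1-C2 and O6-C7 each rise to a double bond, and C3-C1 drops to a single bond.

The one change is the group on C3: a cyanomethyl group in `N#CC[C:3]1=[C:1](Cl)[CH2:2][O:6][C:7](=O)[CH2:8]1` and a 3-chlorophenyl group in `O=[C:7]1[CH2:8][C:3](c2cccc(Cl)c2)=[C:1](Cl)[CH2:2][O:6]1`. C3 is one of the reacting atoms, bonded to C8 and C1, and the group stands directly on it. How high is the barrier for each member? How far has each breaking bond come at the transition state? Where does each reaction end?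

For the energies, the level is ωB97M-V/def2-TZVP//B3LYP-D3(BJ)/def2-SVP in the gas phase and the energies are given in electronic energy, unless something else is named; a barrier is counted from the reactant at its lowest located minimum. Set side by side, from the 3-chlorophenyl member to the cyanomethyl member the barrier in electronic energy above the reactant at its lowest located minimum at ωB97M-V/def2-TZVP//B3LYP-D3(BJ)/def2-SVP in the gas phase goes up by 3.4 kcal/mol, from 45.5 kcal/mol to 48.9 kcal/mol.

Now the two transition states. For the changes in the bonds, bond orders are Wiberg bond orders in the IAO basis and charges are IAO charges, at B3LYP-D3(BJ)/def2-SVP. C8 is bonded directly to C3, and the bond to ask about next is C8-C7. How far has it come? The share of its change in bond order that C8-C7 has made at the transition state of the 3-chlorophenyl member, 32%, is smaller than that at the transition state of the cyanomethyl member, 38%. Set against the other breaking bond, at the transition state of the 3-chlorophenyl member, C8-C7 is less advanced than C2-O6, and at the transition state of the cyanomethyl member, C8-C7 is less advanced than C2-O6.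

C2 is joined to C3 through C1. What of C2-O6, and of the charges on the atoms around the two breaking bonds? The two members are about the same in the share of its change in bond order that C2-O6 has made, the charge on C8, the charge on C2, the charge on O6 and the charge on C7, all at the transition state.

Where do the two saddle points stand along the path? The transition state is central in both members. And the end of the step? The reaction energy in electronic energy between the separate, relaxed molecules of the two sides at ωB97M-V/def2-TZVP//B3LYP-D3(BJ)/def2-SVP in the gas phase for the 3-chlorophenyl member, 1.2 kcal/mol, and that for the cyanomethyl member, 1.2 kcal/mol, are about the same.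

Beside the gap given above stands a second pair of barriers: the barrier in electronic energy above the reactant at its lowest located minimum at B3LYP-D3(BJ)/def2-SVP in the gas phase for the cyanomethyl member, 43.7 kcal/mol, is higher than that for the 3-chlorophenyl member, 39.4 kcal/mol.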